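I begin with what the forecaster could see. It had the two drawn structures, the list of bonds that change, the method and the medium. It had no number from any calculation.

I look at the same drawings. The reactant is `C=[C:6](C)[O:3][C:1]1=N[CH2:8]1`. A three-membered ring holds C1, a nitrogen and C8. O3 joins C1 to C6. C6 also carries a methyl group and a terminal methylene group. The product is `C=[C:6](C)[CH2:8]N=[C:1]=[O:3]`. There the ring is gone. C8 sits between C6 and the nitrogen. The nitrogen, C1 and O3 stand in a row of double bonds.

I list the changes. C8-C1 breaks. C6-O3 breaks. C8-C6 forms. C1-O3 rises to a double bond. The four reacting atoms C1, O3, C6 and C8 make a ring of four at the saddle point. I commit to that frame.

Now the forecast. The forecaster reasoned that opening the small ring and making the cumulated product would be strongly favourable. It thought the ring bond to C8 would be the weakest link. It reasoned that the methyl group on C6 should steady positive character at C6 as O3 departs. The forecaster argued that a four-membered loop should nonetheless be costly, since overlap to C6 would have to build in a tight arrangement. The forecaster concluded that the barrier should sit below what such a shift would demand without ring opening. Because the product was expected to lie well below the reactant, the forecaster expected a transition state like the reactant. It guessed that the carbon-oxygen bond to C6 would be only somewhat stretched, and that the new carbon-carbon contact would still be long.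

Next I take the geometry. The saddle point shows lengths of 1.54 Å for C8-C1 and 2.02 Å for C6-O3 and 2.28 Å for C8-C6 at the transition state.

I want bond orders beside the lengths. A word on terms: by bond order is meant the Wiberg bond order in the IAO basis, by charge the IAO charge, at B3LYP-D3(BJ)/def2-SVP on the data set's geometries. The calculation gives a bond order of 0.28 for C6-O3 at the transition state and a bond order of 0.26 for C8-C6. For the ring bond it gives a bond order of 0.69 for C8-C1, and for the bond to oxygen a bond order of 1.37 for C1-O3. Side by side, the bond order of C6-O3 at the transition state, 0.28, is smaller than that of C8-C1, 0.69.

How far has each bond come? On the two breaking bonds: C6-O3 stands at 70% of its change in bond order at the transition state, and C8-C1 stands at 31% of its change in bond order. On the forming bond: C8-C6 stands at 26% of its change in bond order. Comparing the breaking pair: at the transition state, C6-O3 is further along than C8-C1. Against the forming bond: at the transition state, C6-O3 is further along than C8-C6. As an average, the three forming and breaking bonds have made 42% of their change in bond order on average at the transition state.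

I check the charges on the four atoms. The calculation puts 0.26 e on C6 and -0.47 e on O3. It puts 0.41 e on C1 and -0.25 e on C8.

Now I need energies. The convention comes before them: energies are given in electronic energy at B3LYP-D3/TZVP in the gas phase, unless something else is named, and a barrier is counted from the reactant as the data set optimised it on its own. The RGD1 data set reports no path followed from this saddle point at a DFT level; it assigned the saddle point to this reaction with a trained classifier; the energies, at B3LYP-D3/TZVP, are the set's own, and the bond orders and charges are ours, at B3LYP-D3(BJ)/def2-SVP on the set's geometries. The data set lists this step in the opposite direction: the side told here as the reactant is the one that it lists as the product, and the barrier told here is counted from the data set's own energies of the saddle point and of that side.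

How high is the climb? The calculation gives a barrier of 65.1 kcal/mol in electronic energy at B3LYP-D3/TZVP in the gas phase (above the reactant as the data set optimised it on its own). For the two sides it gives a reaction energy in electronic energy at B3LYP-D3/TZVP in the gas phase (between the molecules of the two sides, each as the data set optimised it on its own) that comes to -54.6 kcal/mol. For the way back it gives a reverse barrier in electronic energy at B3LYP-D3/TZVP in the gas phase (above the product as the data set optimised it on its own) that comes to 119.7 kcal/mol.

I go through the verdicts one at a time. On the carbon-oxygen length: the blind forecast of 1.90 Å for C6-O3 at the transition state was 0.12 Å too short, which counts as a hit. On the new carbon-carbon contact: the forecast of 2.20 Å for C8-C6 was 0.08 Å too short, which counts as a hit. On the look of the saddle point: the blind forecast that the transition state would be early does not hold: the transition state is central. On the barrier: the blind forecast of 31.0 kcal/mol for the barrier in electronic energy at B3LYP-D3/TZVP in the gas phase (above the reactant as the data set optimised it on its own) was 34.1 kcal/mol too low.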